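`CC(=O)c1ccc(/[N:9]=[CH:2]/[CH:1]=[C:8](/C)[CH3:7])cc1`

Structures come to me ahead of any numbers. I start at the nitrogen. N9 carries a benzene ring, and an acetyl group sits on that ring at the position opposite N9. N9 is joined by a double bond to C2, and C2 bears one hydrogen. C2 is joined to C1, and C1 is joined by a double bond to C8. C8 carries two methyl groups. C7 is the carbon of one of them, and H7 is one of its hydrogens.

I write the step down: `CC(=O)c1ccc(/[N:9]=[CH:2]/[CH:1]=[C:8](/C)[CH3:7])cc1>>CC(=O)c1ccc([NH:9]/[CH:2]=[CH:1]\[C:8](C)=[CH2:7])cc1`.

Now I read the changes off the two sides. H7-C7 breaks and H7-N9 forms. C7-C8 rises to a double bond, and so does C1-C2. C8-C1 drops to a single bond, and so does C2-N9.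

The step drawn here, read from left to right, is a [1,5] sigmatropic shift of hydrogen from a methyl group, cis to the imine carbon and facing the lone pair of nitrogen, to the nitrogen of a 1-azadiene, giving a dienamine.

I fix the geometries next. The saddle point and the minima on both sides were optimised at B3LYP-D3(BJ)/def2-SVP. The levels PBE0-D3(BJ)/def2-TZVP and ωB97X-D/def2-TZVP are single points on those geometries. That leaves me with three questions. What does each of these two levels do to the barrier? How high is the barrier at each level? What is the reaction energy at each?

I need a convention for the energies. Unless something else is named, an energy here is an electronic energy at B3LYP-D3(BJ)/def2-SVP in the gas phase, and a barrier is counted from the reactant at its lowest located minimum.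

I take the shifts now, one level at a time. In the calculation, set against B3LYP-D3(BJ)/def2-SVP, PBE0-D3(BJ)/def2-TZVP//B3LYP-D3(BJ)/def2-SVP moves the barrier, counted from the reactant at its lowest located minimum, by 0.6 kcal/mol, which counts as about the same, both in electronic energy in the gas phase. For the remaining single point, the computed result is this: set against B3LYP-D3(BJ)/def2-SVP, ωB97X-D/def2-TZVP//B3LYP-D3(BJ)/def2-SVP raises the barrier, counted from the reactant at its lowest located minimum, by 3.3 kcal/mol, both in electronic energy in the gas phase.

With the shifts settled, I go to the barriers themselves, in the same order. In the calculation, with the saddle point and the minima on both sides kept as optimised at B3LYP-D3(BJ)/def2-SVP, the barrier in electronic energy above the reactant at its lowest located minimum in the gas phase comes to 24.7 kcal/mol at B3LYP-D3(BJ)/def2-SVP, 24.1 kcal/mol at PBE0-D3(BJ)/def2-TZVP and 28.0 kcal/mol at ωB97X-D/def2-TZVP.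

I turn now to the two ends of the step.

For the reactant and the product, the calculation arrives at a 0.7 kcal/mol reaction energy in electronic energy between the separate, relaxed molecules of the two sides at B3LYP-D3(BJ)/def2-SVP in the gas phase. Beside it I write a 0.5 kcal/mol reaction energy in electronic energy between the separate, relaxed molecules of the two sides at PBE0-D3(BJ)/def2-TZVP//B3LYP-D3(BJ)/def2-SVP in the gas phase. Then comes a 1.1 kcal/mol reaction energy in electronic energy between the separate, relaxed molecules of the two sides at ωB97X-D/def2-TZVP//B3LYP-D3(BJ)/def2-SVP in the gas phase.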